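The forecaster saw the drawn structures and the bonds that change; it saw no number of the calculation. The step as drawn is `C/[N:1]=[N+:2](\C)[N-:6]C(=O)C(F)(F)F.N#CC[CH:7]=[CH2:4]>>C[N:1]1[N:2](C)[N:6](C(=O)C(F)(F)F)[CH2:4][C@H:7]1CC#N`. The step drawn here, read from left to right, is a 1,3-dipolar cycloaddition of an azimine to an alkene. Partner A is `C/[N:1]=[N+:2](\C)[N-:6]C(=O)C(F)(F)F`, which bears N1, N2 and N6, and partner B is `[CH2:4]=[CH:7]CC#N`, which bears C4 and C7.

In partner A, N1 carries a methyl group and is doubly bonded to N2. N2 carries the second methyl group and a formal positive charge. N6 carries a formal negative charge and the trifluoroacetyl group. In partner B, C7 bears the cyanomethyl group and C4 is the terminal methylene carbon. Two bonds form, N1-C7 and N6-C4, and the product is a five-membered ring. N1-N2 drops to a single bond, and C7-C4 drops to a single bond.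

How should the two new bonds compare at the transition state? The forecaster expected marked asynchrony between the two ends. It reasoned that N6 would be the poorer nucleophile for carrying the acyl group. It expected N6 to attack the unsubstituted carbon C4 all the same. It expected N1 to be the more nucleophilic end and to face the substituted carbon C7. The forecaster concluded that N6-C4 should be the shorter bond at the transition state and that N1-C7 should stay clearly longer.

How high should the barrier be? The forecaster reasoned that the trifluoroacetyl group would stabilise the dipole and that the alkene would be electronically plain. It judged that neither partner would have strongly matched frontier orbitals. The forecaster argued on the other side that a charge-separated dipole would be a high-energy species. It expected the closure of the ring to release considerable energy. The forecaster inferred one figure for the barrier from that balance.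

Where should the transition state stand? The forecaster expected the reaction to run clearly downhill and still to demand reorganisation of both partners, so the transition state should be central.

Now to the calculation, and to the shape of the saddle point. It is the exo transition state, and the reacting atoms form a ring of five atoms. The saddle point carries a single imaginary frequency of 348i cm-1, and along the path the bonds change in one stage.

How long are the forming bonds there? On the substituted side, the optimised structure has N1-C7 at 2.13 Å at the transition state. The forecast of 2.35 Å for N1-C7 is 0.22 Å longer than the calculated value. At the acylated nitrogen, the calculation has N6-C4 at 2.09 Å. The forecast of 2.15 Å for N6-C4 is 0.06 Å longer than the calculated value and counts as a hit. Set side by side, N1-C7 at the transition state, 2.13 Å, is longer than N6-C4, 2.09 Å.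

What does the climb cost? What follows is electronic energy at ωB97M-V/def2-TZVP on geometries from B3LYP-D3(BJ)/def2-SVP in the gas phase wherever nothing else is named, with each barrier counted from the separated molecules. Bringing each partner into shape comes first: the electronic distortion energy of partner B at B3LYP-D3(BJ)/def2-SVP in the gas phase, 10.0 kcal/mol, is smaller than that of partner A, 13.9 kcal/mol. Against these distortions stands an electronic interaction energy of -22.6 kcal/mol between the two distorted partners at the transition state at B3LYP-D3(BJ)/def2-SVP in the gas phase. The step as a whole comes with a reaction energy in electronic energy between the separate, relaxed molecules of the two sides at ωB97M-V/def2-TZVP//B3LYP-D3(BJ)/def2-SVP in the gas phase that comes to -47.1 kcal/mol. The climb itself comes out as a barrier of 8.8 kcal/mol in electronic energy above the separated molecules at ωB97M-V/def2-TZVP//B3LYP-D3(BJ)/def2-SVP in the gas phase. The blind forecast of 21.0 kcal/mol for the barrier in electronic energy above the separated molecules at ωB97M-V/def2-TZVP//B3LYP-D3(BJ)/def2-SVP in the gas phase lies 12.2 kcal/mol over the calculated value.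

By bond order is meant the Wiberg bond order in the IAO basis, by charge the IAO charge, at B3LYP-D3(BJ)/def2-SVP. With that measure, where on the path does the saddle point stand? The new bonds show an N1-C7 bond order of 0.40 at the transition state and an N6-C4 bond order of 0.38. The bonds of the two partners show an N1-N2 bond order of 1.31, an N2-N6 bond order of 1.20 and a C7-C4 bond order of 1.48. As for charge, partner A has taken up 0.06 e of charge at the transition state, and partner B has given up 0.06 e of charge at the transition state. On average the two forming bonds stand at 39% of their change in bond order at the transition state, and the structure has a synchronicity of 0.99 at the transition state. At the transition state, N1-C7 and N6-C4 are about equally far along. The two bonds thus form with less asynchrony than the forecaster expected. The blind forecast that the transition state would be central does not hold: the transition state is early.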